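`N#C[C:7]([CH:9]=[CH2:1])=[CH2:8].C[C:6](c1ccco1)=[S:5]`

A cyano group sits on C7 of the diene `[CH2:1]=[CH:9][C:7](=[CH2:8])C#N`, next to the methylene end C8, and the other methylene end, C1, lies beyond C9, which carries one hydrogen. In the thiocarbonyl compound `C[C:6](=[S:5])c1ccco1`, the carbon C6 bears a methyl group and a furan ring and is double-bonded to S5. The reaction as drawn is `N#C[C:7]([CH:9]=[CH2:1])=[CH2:8].C[C:6](c1ccco1)=[S:5]>>C[C@@:6]1(c2ccco2)[CH2:1][CH:9]=[C:7](C#N)[CH2:8][S:5]1`. As drawn, from left to right, this step is a hetero-Diels-Alder reaction of a diene with a thiocarbonyl compound. C1-C6 forms between a methylene end of the diene and the thiocarbonyl carbon, and C8-S5 forms between the other methylene end and sulfur. In the same step C6-S5, C1-C9 and C7-C8 each drop to a single bond, and C9-C7 rises to a double bond. At the saddle point the reacting atoms form a ring of six atoms, and the transition state is exo. The product contains a new six-membered ring with one sulfur atom, and C6 is now a stereocentre bearing the methyl group, the furan ring, S5 and C1. Barriers from the separated molecules, in electronic energy, in the gas phase, on geometries optimised at B3LYP-D3(BJ)/def2-SVP. From B3LYP/def2-SVP to B3LYP-D3(BJ)/def2-SVP this step's barrier goes from 15.3 kcal/mol to 5.2 kcal/mol: by -10.1 kcal/mol. In its class the 148 steps computed alike have a median move of -12.4 kcal/mol; eight of ten of those steps lie between -14.7 kcal/mol and -9.6 kcal/mol: this step lies inside that span. On a next step computed alike the B3LYP/def2-SVP barrier and the class's median together estimate the barrier that B3LYP-D3(BJ)/def2-SVP would give, allowance 2.8 kcal/mol: no fewer than eight of ten counted steps lay within the allowance. Taken as it is, this step's barrier at B3LYP/def2-SVP misses the one at B3LYP-D3(BJ)/def2-SVP by 10.1 kcal/mol; counting the median in, the sum is 2.9 kcal/mol, the distance 2.3 kcal/mol: within the allowance. This step is not among the 148 steps counted.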